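The cyanomethyl member is drawn as `C/[N+:9]([CH2-:4])=[CH:7]/[C:1](C)=O.N#CC[CH:6]=[CH2:5]>>C[N:9]1[CH2:4][C@H:6](CC#N)[CH2:5][C@@H:7]1[C:1](C)=O`, the methyl member as `C/[N+:9]([CH2-:4])=[CH:7]/[C:1](C)=O.C[CH:6]=[CH2:5]>>C[N:9]1[CH2:4][C@@H:6](C)[CH2:5][C@H:7]1[C:1](C)=O`.

Read from left to right, both reactions drawn here are of one class: each is a 1,3-dipolar cycloaddition of an azomethine ylide to an alkene.

The azomethine ylide is the same in both members. Its nitrogen N9 carries a methyl group and the positive charge; it is bonded to the methylene end C4, which carries the negative charge, and by a double bond to C7. C7 bears one hydrogen and an acetyl group, whose carbonyl carbon is C1. The reacting end of the alkene is the same as well: a terminal methylene carbon C5 double-bonded to C6. In each member two bonds form, C7-C5 and C4-C6, and C5-C6 and C7-N9 each drop to a single bond. No bond breaks in either drawing. The one change sits on C6. In the cyanomethyl member C6 carries a cyanomethyl group, a methylene carbon joined to a cyano group; in the methyl member it carries a methyl group. Either group is attached directly to an atom that gains a bond, and its own atoms take no part in the bonds that form. Each product is a pyrrolidine, a five-membered ring of N9, C4, C6, C5 and C7, with the methyl group still on N9, the acetyl group on C7, and on C6 the group that came in with the alkene.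

A barrier means, for both members, the height above the separated molecules; the barriers are given in electronic energy, in the gas phase; gaps of 1.0 kcal/mol or less are left uncalled; no structure is optimised anew for either level: the geometries are those of B3LYP-D3(BJ)/def2-SVP.

The cyanomethyl member comes to a barrier of 4.1 kcal/mol at M06-2X/def2-TZVP, the methyl member to one of 5.8 kcal/mol: the two lie 1.7 kcal/mol apart, and the cyanomethyl member has the lower barrier.

For the cyanomethyl member the barrier at ωB97M-V/def2-TZVP is 4.0 kcal/mol, for the methyl member it is 5.9 kcal/mol; the cyanomethyl member's is the lower by 1.9 kcal/mol.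

Between M06-2X/def2-TZVP and ωB97M-V/def2-TZVP the two barriers move by -0.1 kcal/mol (the cyanomethyl member) and +0.1 kcal/mol (the methyl member); taken as the methyl member's barrier less the cyanomethyl member's, the gap is +1.7 kcal/mol at M06-2X/def2-TZVP and +1.9 kcal/mol at ωB97M-V/def2-TZVP, a move of 0.2 kcal/mol.

Over 128 counted pairs, made of 141 reactions of this class, the median size of a barrier's move is 0.2 kcal/mol, that of a gap's move 0.2 kcal/mol; 0.4 kcal/mol or less is the move of eight gaps in ten; of the 89 pairs whose gap is called at M06-2X/def2-TZVP, the order at ωB97M-V/def2-TZVP is the same in 85, the reverse in none and too close to call in 4; this pair is one of those counted.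

For a further pair of this class, the gap at ωB97M-V/def2-TZVP is estimated as the gap at M06-2X/def2-TZVP, plus or minus 0.4 kcal/mol in eight cases of ten; a single barrier moves no further here than a gap: 0.2 kcal/mol in the median against 0.2 kcal/mol; what is counted is what the change of level does to a pair's gap, not the error of either level.

For this pair the gap's move is 0.2 kcal/mol: within the 0.4 kcal/mol that covers eight cases of ten; and the order stands: the lower barrier is the cyanomethyl member's at M06-2X/def2-TZVP and at ωB97M-V/def2-TZVP.

How often such an estimate holds was counted on some computed cases of the class; for further cases it may hold less often.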